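One new bond has to be made in `C[C:5](=[O:3])[C-:4](C)[N+:1]#[C:8]c1ccc(F)cc1>>C[c:5]1[o:3][c:8](-c2ccc(F)cc2)[n:1][c:4]1C`, C8-O3, and none has to be broken as drawn. The second member closes the same bond: `COC[C:8]#[N+:1][C-:4](C)[C:5](C)=[O:3]>>COC[c:8]1[n:1][c:4](C)[c:5](C)[o:3]1`. In each reactant the carbonyl oxygen O3 is bonded to C5, C5 to the negatively charged carbon C4, C4 to the positively charged nitrogen N1, and N1 to C8 by a triple bond. Closing C8-O3 joins the two ends of this chain into a ring through O3, C8, N1, C4 and C5. C5-O3 drops to a single bond, C4-C5 gains double-bond character, and C8-N1, drawn as a triple bond in the reactant, stands as a ring bond in the product.

The two reactions differ in one group, and it stands on C8. In the 4-fluorophenyl member C8 is bonded to a carbon of a benzene ring with fluorine at the para position; in the methoxymethyl member C8 is bonded to a methylene carbon that carries the methoxy oxygen. All remaining atoms are identical, including the methyl groups on C4 and C5. C8 is an atom that gains a bond, and the varied group is attached directly to it.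

What does this exchange do to the barrier of the closure? How far apart are C8 and O3 at each transition state? What charges sit on these two atoms there? And where does each member end in energy?

Unless the sentence names something else, read every energy as electronic energy at ωB97M-V/def2-TZVP on geometries from B3LYP-D3(BJ)/def2-SVP in the gas phase and every barrier as measured from the reactant at its lowest located minimum. In the computed energies, going from the 4-fluorophenyl member to the methoxymethyl member lowers the barrier in electronic energy above the reactant at its lowest located minimum at ωB97M-V/def2-TZVP//B3LYP-D3(BJ)/def2-SVP in the gas phase by 1.9 kcal/mol, from 4.3 kcal/mol to 2.4 kcal/mol. A second pair of barriers comes from the optimisation itself: the barrier in electronic energy above the reactant at its lowest located minimum at B3LYP-D3(BJ)/def2-SVP in the gas phase for the 4-fluorophenyl member, 3.2 kcal/mol, and that for the methoxymethyl member, 3.3 kcal/mol, are about the same.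

Each member's transition state comes next. By bond order is meant the Wiberg bond order in the IAO basis, by charge the IAO charge, at B3LYP-D3(BJ)/def2-SVP. The transition state is early in both members. The varied group stands on C8, and the bond to ask about is C8-O3. In the optimised structures, C8-O3 at the transition state of the methoxymethyl member, 2.40 Å, is shorter than that bond at the transition state of the 4-fluorophenyl member, 2.56 Å. On the carbon that carries the exchanged group, the charge on C8 at the transition state of the methoxymethyl member, 0.09 e, is more negative than that at the transition state of the 4-fluorophenyl member, 0.20 e. At the oxygen end of the new bond, the charge on O3 at the transition state of the methoxymethyl member, -0.46 e, is more positive than that at the transition state of the 4-fluorophenyl member, -0.49 e.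

The step ends in the rings `C[c:4]1[n:1][c:8](-c2ccc(F)cc2)[o:3][c:5]1C` and `COC[c:8]1[n:1][c:4](C)[c:5](C)[o:3]1`, with the varied group on C8 between N1 and O3. As computed, the reaction energy in electronic energy between the reactant and the product, each at its lowest located minimum at ωB97M-V/def2-TZVP//B3LYP-D3(BJ)/def2-SVP in the gas phase for the 4-fluorophenyl member, -50.7 kcal/mol, is lower than that for the methoxymethyl member, -48.3 kcal/mol.

Does the C8-O3 distance at the transition state go along with the barrier here?

In this pair the lower barrier in electronic energy above the reactant at its lowest located minimum at ωB97M-V/def2-TZVP//B3LYP-D3(BJ)/def2-SVP in the gas phase goes with the shorter C8-O3 distance at the transition state.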